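Which bonds have to be made and broken in this step? Read them off the reaction as drawn: `C[SiH:4](C)[O:2]/[CH:9]=[CH:8]\[C:7](C1CCC1)=[O:3]>>C[SiH:4](C)[O:3]/[C:7](C1CCC1)=[CH:8]\[CH:9]=[O:2]`. O3-Si4 forms and O2-Si4 breaks. That is the whole list of bonds made and lost, one of each, and both of them sit at Si4. So you are watching a silicon atom, with its two methyl groups and its hydrogen, pass from one oxygen to the other.

What happens to the atoms in between? Walk along the chain from O2 through C9, C8 and C7 to O3. In the reactant, O2 is singly bonded to C9, C9 and C8 share a double bond, C8 is singly bonded to C7, and O3 is the carbonyl oxygen on C7. What does O2 become without silicon? It becomes the carbonyl oxygen of an aldehyde: C9-O2 rises to a double bond. C8-C9 drops to a single bond, C7-C8 rises to a double bond, and O3-C7 drops to a single bond. Count them: four bonds change order, and single and double bonds trade places along the whole chain.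

Which groups sit where? C7 carries the cyclobutyl group, a ring of four carbons, and that ring comes through unchanged. In the reactant, O2 and C7 are drawn on the same side of the C8-C9 double bond. In the product, O3 and C9 are drawn on the same side of the C7-C8 double bond. As drawn, then, a ketone at C7 with silicon on O2 gives an aldehyde at C9 with silicon on O3.

How high is the saddle point between these two ends of the path?

No structure was relaxed in a solvent: each number there rests on single points at the gas-phase geometries and is set against the gas phase; energies are electronic, at B3LYP-D3(BJ)/def2-SVP, the barrier counted from the minimum at the reactant end of the path; 0.5 kcal/mol or less counts as about the same. For this silicon transfer the calculation arrives at a barrier of 7.7 kcal/mol in the gas phase. Acetonitrile lowers the barrier by 0.8 kcal/mol in the conductor-like model and lowers it by 1.0 kcal/mol in SMD. Toluene lowers the barrier by 0.4 kcal/mol in the conductor-like model and lowers it by 0.4 kcal/mol in SMD: both count as about the same as in the gas phase. Between the two solvents in the conductor-like model the barrier differs by 0.4 kcal/mol, which counts as about the same. Charges are IAO charges. The labelled atoms are O2, O3, Si4, C7, C8 and C9 as drawn: O3-Si4 forms, O2-Si4 breaks, C7-C8 and C9-O2 rise to double bonds, and O3-C7 and C8-C9 drop to single bonds. The labelled atoms bear about as much charge, whatever its sign, at the transition state as at the reactant end of the path. Take 100 steps computed alike whose labelled atoms bear about as much charge, signs aside, at the transition state: acetonitrile in the conductor-like model lowers the barrier in 51 of them, leaves it about the same in 33 and raises it in 16; this step is among the 51 with the lower barrier; in SMD acetonitrile lowers this step's barrier.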